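`COC[n:2]1[n:7][c:4](C)[o:9][c:8]1=O`

How far along its path does the saddle point of this step lie, and where does that place it among the steps of its class?

The five-membered ring of the reactant carries a methoxymethyl group on N2 and a methyl group on C4, and C8, the ring carbon between N2 and O9, bears a carbonyl oxygen. As drawn, the step runs `COC[n:2]1[n:7][c:4](C)[o:9][c:8]1=O>>COC[N-:2][N+:7]#[C:4]C.O=[C:8]=[O:9]`. As drawn, from left to right, this step is a loss of carbon dioxide from a 1,3,4-oxadiazol-2(3H)-one to a nitrile imine.

Going round the ring, the atoms stand in the sequence N2, N7, C4, O9, C8, and C8 is bonded back to N2. The two ring nitrogens are neighbours, and O9, the one ring oxygen, is bonded to C4 and C8. C4 has a double bond to N7 as drawn, and the methyl group is its one substituent. N7 bears no group at all. C8 bears nothing beyond its carbonyl oxygen. N2 is the ring atom with the longest side chain: a methylene group links it to an ether oxygen, and a methyl group ends that chain.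

Two bonds of the ring break, C4-O9 and N2-C8, and these two breaks divide the ring into two fragments. One fragment holds C8, O9 and the carbonyl oxygen, and it departs as carbon dioxide, `O=[C:8]=[O:9]`. In it, C8-O9 rises to a double bond, so C8 ends with two double bonds to oxygen. The other fragment holds N2, N7 and C4, and it is the nitrile imine `C[C:4]#[N+:7][N-:2]COC`, an open chain of these three atoms. In it, C4-N7 rises to a triple bond, N7 bears a formal positive charge and N2 a formal negative charge. The methyl group stays on C4 and the methoxymethyl group stays on N2. No new bond joins two atoms that were apart in the reactant. The question therefore comes down to C4-O9 and N2-C8: how far each has come at the saddle point, and where this step stands among its like.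

At B3LYP-D3(BJ)/def2-SVP in the gas phase: electronic energies, counted from the minimum at the reactant end of the path; a bond's progress is the share made of its change in Wiberg bond order between the path's two ends. This step's barrier is 52.7 kcal/mol and its reaction energy +42.0 kcal/mol. At the saddle point C4-O9 measures 2.45 Å (bond order 0.11) and N2-C8 measures 1.67 Å (bond order 0.62). On the mean the two breaking bonds have come 68% of their way at the saddle point; the 89 steps of its class computed alike show a median of 70%, eight of ten between 68% and 70%: this step lies at the lower edge of that span, within a point of its end. Cut in two at their median reaction energy, +38.3 kcal/mol, these steps stand so: the less uphill half has its saddle points at a median of 70%, the other half at 69%: within a point of each other: in this class the two halves do not part; this step is of the more uphill half. Its class beside two others computed alike, in the order of their median reaction energies; each gives that median and the median of how far the bonds have come at the saddle points: a reduction of a carbonyl group by a borane (hydride from boron to carbon), 143 steps: -41.0 kcal/mol, 31%; a transfer of two hydrogens from formic acid to an imine, drawn as one step, 75 steps: -19.4 kcal/mol, 50%; this step's class, 89 steps: +38.3 kcal/mol, 70%. Of every 100 steps of this step's class 99 have the bond in C4-O9's place further along at the saddle point, 0 the one in N2-C8's place, and in 1 the two are level or no call can be made; in this step C4-O9 is the further along. On a next step of this step's class allow for 2 points to either side of the class's median: eight of ten or more of its steps lie within that.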